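How close can somebody come to the barrier and the transition state of this step by looking at the structures alone?

Let us begin with what the forecaster could see, and what not. It was given the structures, the bonds that change, the level, the medium and the question; it saw no number of the calculation. So you and I should start from the same place, with the drawing. The reaction as drawn is `FC(F)(F)[C:9]1=[C:5](C(F)(F)F)[C@@:6]2(c3ccco3)O[C@@H:3]1[CH:7]=[CH:8]2>>FC(F)(F)[c:9]1[c:5](C(F)(F)F)[c:6](-c2ccco2)o[cH:3]1.[CH:8]#[CH:7]`.

The step drawn here, read from left to right, is a retro-Diels-Alder loss of an alkyne from a 7-oxanorbornadiene to a furan.

Read the left side slowly, one atom at a time. C6 and C3 are the two bridgeheads, and a single oxygen joins them. C6 carries the furyl group, while C3 carries one hydrogen. Two more bridges run between these bridgeheads. One is C5 and C9, doubly bonded to each other, each bearing a trifluoromethyl group. The other is C7 and C8, also doubly bonded to each other. Two bonds break, C6-C8 and C3-C7. The pair C7 and C8 leaves as `C#C`. The oxygen, C3, C9, C5 and C6 stay behind as a five-membered ring, the new furan ring of the product `FC(F)(F)c1coc(-c2ccco2)c1C(F)(F)F`.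

Now follow the forecast. The forecaster reasoned that the new furan ring and the release of the bicyclic framework should make the step clearly exothermic. It expected acetylene to be a poor leaving partner. The forecaster judged that the two trifluoromethyl groups should add slightly to the barrier. The forecaster guessed one value for the barrier from these points.

The two breaking bonds were expected to differ. The forecaster reasoned that radical or cationic character at C6 should spread into the furyl group and be eased by the oxygen lone pair, so C6-C8 should stretch further. The forecaster thought that C3 would have only the oxygen for support, and that C3-C7 would lag and be the shorter bond at the transition state. The forecaster guessed a length for each bond on that reasoning. The forecaster reasoned that the furan ring would be recovered progressively as the bridge departed; it expected an exothermic step to reach its saddle point early.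

Now we can set the calculation beside all this, one item at a time. Energies are given in electronic energy at ωB97M-V/def2-TZVP//B3LYP-D3(BJ)/def2-SVP in the gas phase, unless something else is named, and a barrier is counted from the reactant at its lowest located minimum. The two ends of the step come first, and the calculation places a 14.0 kcal/mol reaction energy in electronic energy between the separate, relaxed molecules of the two sides at ωB97M-V/def2-TZVP//B3LYP-D3(BJ)/def2-SVP in the gas phase on them. At this level the step is endothermic, so the forecaster's guess that it would be clearly exothermic does not hold. The climb between reactant and saddle point comes out as a barrier of 39.9 kcal/mol in electronic energy above the reactant at its lowest located minimum at ωB97M-V/def2-TZVP//B3LYP-D3(BJ)/def2-SVP in the gas phase. The blind forecast of 28.0 kcal/mol for the barrier in electronic energy above the reactant at its lowest located minimum at ωB97M-V/def2-TZVP//B3LYP-D3(BJ)/def2-SVP in the gas phase lies 11.9 kcal/mol under the calculated value.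

What lies along that climb? The path has a single stage, and its saddle point has a single imaginary frequency of 569i cm-1.

Take the two bonds in turn. For the bond at the furyl-bearing bridgehead, the path opens with C6-C8 at 1.55 Å at the reactant end of the path and arrives at C6-C8 at 2.23 Å at the transition state. The forecast of 2.30 Å for C6-C8 is 0.07 Å longer than the calculated value and counts as a hit. For the bond at the other bridgehead, the path opens with C3-C7 at 1.55 Å at the reactant end of the path and arrives at C3-C7 at 2.02 Å at the transition state. The forecast of 2.12 Å for C3-C7 is 0.10 Å longer than the calculated value and counts as a hit.

Lengths are one measure, and bond orders are another. Bond orders are Wiberg bond orders in the IAO basis and charges are IAO charges, at B3LYP-D3(BJ)/def2-SVP. The saddle point has a C6-C8 bond order of 0.34 at the transition state and a C3-C7 bond order of 0.46. In the ring that stays behind, the same structure has a C6-C5 bond order of 1.23, a C9-C3 bond order of 1.24 and a C5-C9 bond order of 1.49. The departing pair of carbons has a C7-C8 bond order of 2.46. As for the motion across the saddle point, of the stretching of the two breaking bonds in the imaginary mode, C3-C7 makes up 61%. Bond by bond, C6-C8 stands at 65% of its change in bond order at the transition state, and C3-C7 stands at 52% of its change in bond order. The two breaking bonds have made 59% of their change in bond order on average. On the place of the saddle point along the path, the blind forecast that the transition state would be early does not hold: the saddle point is central.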